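In which ring of atoms do the bonds change? The reaction as drawn names its members: `N#C[C:7]#[N+:2][O-:4].CS[CH:6]=[CH2:3]>>CS[C@@H:6]1[C:7](C#N)=[N:2][O:4][CH2:3]1`.

The step drawn here, read from left to right, is a 1,3-dipolar cycloaddition of a nitrile oxide to an alkene.

At the saddle point the reacting atoms form a ring of five atoms: C7, N2 and O4 of the nitrile oxide, and C6 and C3 of the alkene.

What does each molecule bring to that ring? The nitrile oxide `N#C[C:7]#[N+:2][O-:4]` is an open chain. Its O4 is bonded to N2, a triple bond joins N2 to C7, and C7 bears the cyano group. As drawn, N2 carries a formal positive charge and O4 a formal negative charge. The alkene `[CH2:3]=[CH:6]SC` has its double bond between C6 and C3. C6 bears a methylsulfanyl group and one hydrogen, and C3 is a methylene end with two hydrogens.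

Which new bonds join the two molecules? There are two. C7-C6 forms between the carbon of the nitrile oxide and the alkene carbon that bears sulfur. O4-C3 forms between the oxygen and the methylene end.

Which bonds stay in place but change as drawn? C7-N2 drops to a double bond. C6-C3 drops to a single bond. N2-O4 is drawn as a single bond on both sides of the arrow. No bond breaks in the drawn reaction.

What is new in the product? The product `CS[C@H:6]1[CH2:3][O:4][N:2]=[C:7]1C#N` holds a new five-membered ring and has no formal charges. C6 is a stereocentre with its methylsulfanyl group and one hydrogen, C7 bears the cyano group and a double bond to N2, and C3 is a methylene group bonded to O4.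

Both barriers count from the separated molecules, at B3LYP-D3(BJ)/def2-SVP in the gas phase, with geometries and harmonic frequencies of that level; in this class two molecules meet at the saddle point.

Added here is the change in zero-point energy, the energy that a molecule's vibrations keep even at absolute zero.

In electronic energy 10.5 kcal/mol, with zero-point energy 10.9 kcal/mol: this reaction's correction comes to +0.4 kcal/mol.

Four in five of 1,460 counted reactions of the class show a correction from +0.2 kcal/mol to +1.2 kcal/mol, median +0.8 kcal/mol.

For a further reaction of the class: its electronic barrier plus 0.8 kcal/mol, margin 0.6 kcal/mol: enough in at least four of five counted reactions.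

For this reaction the sum is 11.3 kcal/mol, the computed barrier 10.9 kcal/mol: a gap of 0.4 kcal/mol, inside the margin.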